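`CC(=O)[N-:6][N+:7](C)=[CH2:3].C/[CH:1]=[CH:8]/C=O`

Student: When these two molecules close up into a ring, which bonds change, and do the new ones appear at one moment or one by one?

Let us begin with the bonds themselves. C3-C1 forms, and N6-C8 forms. Those are the two new links. Besides them, C3-N7 drops to a single bond, and C1-C8 drops to a single bond. No bond is broken outright.

Now the structures. The one partner is `CC(=O)[N-:6][N+:7](C)=[CH2:3]`. In it C3 is a terminal methylene carbon, doubly bonded to N7, which carries a methyl group and a formal positive charge. N7 is joined to N6, which carries the formal negative charge and an acetyl group. The other partner is `C/[CH:1]=[CH:8]/C=O`. Here C1 bears a methyl group and C8 bears the aldehyde group, and the two carbons share a double bond. The product is `CC(=O)[N:6]1[N:7](C)[CH2:3][C@H:1](C)[C@H:8]1C=O`. Its ring runs through N6, N7, C3, C1 and C8, so it is a five-membered ring with two neighbouring nitrogen atoms. The shape of the transition state in the calculation is endo, with the aldehyde's carbonyl group s-cis to the C1-C8 double bond.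

That leaves three things open. Where on the path does the transition state lie? How high is it? And what is the sequence of the two new bonds?

Two conventions are needed for the walk along the path. On the bonds, by bond order is meant the Wiberg bond order in the IAO basis, by charge the IAO charge. On the energies, unless something else is named, an energy here is an electronic energy at B3LYP-D3(BJ)/def2-SVP in the gas phase, and a barrier is counted from the complex of the two partners.

Start on the reactant side of the summit and look at the two gaps, the one between C3 and C1 and the one between N6 and C8. In the computed path, 24% into the stretch of the path in which the bonds change, the electronic energy at B3LYP-D3(BJ)/def2-SVP in the gas phase stands at 9.2 kcal/mol above the complex of the two partners; C3-C1 is 2.26 Å long (bond order 0.26), N6-C8 is 2.61 Å long (0.08).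

Where is the top? According to the calculation, the transition state lies at 36% of the stretch of the path in which the bonds change. The height of the summit comes out as a barrier in electronic energy above the complex of the two partners at B3LYP-D3(BJ)/def2-SVP in the gas phase that comes to 10.8 kcal/mol. With the same geometry, the second method yields a barrier in electronic energy above the complex of the two partners at ωB97M-V/def2-TZVP//B3LYP-D3(BJ)/def2-SVP in the gas phase that comes to 13.9 kcal/mol.

Now go across the summit, on toward the product end, and look again at the same two gaps and at the energy. There, 97% into the stretch of the path in which the bonds change, the electronic energy at B3LYP-D3(BJ)/def2-SVP in the gas phase stands at 10.9 kcal/mol below the complex of the two partners; C3-C1 is 1.56 Å long (bond order 0.96), N6-C8 is 1.59 Å long (0.85).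

You can lay the two points side by side yourself and read off what each bond has done between them. What remains is your question about the sequence, and on that the calculation is plain: along the path C3-C1 changes before N6-C8.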